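Let us start with what is on the board. In `C[C:6](C)=[S+:5][O-:1]` the carbon C6 carries two methyl groups and is double-bonded to S5. S5 bears the formal positive charge, and O1, bonded to S5, bears the formal negative one. In `c1coc([C:3]#[CH:4])n1` the triple bond runs between C3 and C4. C3 carries the oxazole ring, joined through the ring carbon that stands between the ring oxygen and the ring nitrogen. C4 carries a hydrogen.

We have a fork here. However the two molecules meet, C6 and O1 each take a new bond to the alkyne, and a five-membered ring closes that holds C6, S5, O1, C3 and C4. C6-S5 drops to a single bond and C3-C4 drops to a double bond on either path. On the substituted carbon at oxygen path, C6-C4 and O1-C3 form, and the oxazole ends up on the ring carbon bonded to O1, giving `C[C:6]1(C)[CH:4]=[C:3](c2ncco2)[O:1][S:5]1`. On the substituted carbon at carbon path, C6-C3 and O1-C4 form, and the oxazole ends up on the ring carbon bonded to C6, giving `CC1(C)SOC=C1c1ncco1`. The atoms in the ring are the same on both paths. What differs is which alkyne carbon meets which end of the other molecule.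

What can be said of this fork from the drawings alone? We have a blind forecast to retell here. The forecaster reasoned that a bond from C6 to C3 would bring the two methyl groups and the oxazole ring onto neighbouring ring carbons. The forecaster argued that a bond from C6 to C4 would keep them apart. The forecaster assumed that the oxazole would accept electrons and make the alkyne the electrophilic partner. It reasoned that the accepting orbital would have its larger lobe on C4. It expected the donating orbital of the other molecule to have its larger lobe on C6. It reasoned that O1, closing onto C3, would profit from the attached ring. The forecaster expected that the substituted carbon at oxygen path would have the lower barrier. It also judged that the oxazole would polarise the alkyne only modestly, and that this would limit the gap between the two paths.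

What follows is electronic energy at ωB97M-V/def2-TZVP on geometries from B3LYP-D3(BJ)/def2-SVP in the gas phase wherever nothing else is named, with each barrier counted from the separated molecules. As for the ordering of the two barriers, the blind forecast that the substituted carbon at oxygen path would have the lower barrier does not hold: the barrier in electronic energy above the separated molecules at ωB97M-V/def2-TZVP//B3LYP-D3(BJ)/def2-SVP in the gas phase on the substituted carbon at carbon path, 19.7 kcal/mol, is lower than that on the substituted carbon at oxygen path, 23.3 kcal/mol. The blind forecast of 3.5 kcal/mol for the gap by which the substituted carbon at oxygen path would lie below the other, both barriers taken in electronic energy above the separated molecules at ωB97M-V/def2-TZVP//B3LYP-D3(BJ)/def2-SVP in the gas phase, came out 7.1 kcal/mol too large.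

Those are the heights, and now we want the shapes of the two saddle points. Bond orders are Wiberg bond orders in the IAO basis, at B3LYP-D3(BJ)/def2-SVP. Take the substituted carbon at oxygen path, where C6 reaches for C4 and O1 reaches for C3. The optimised structure has lengths of 2.02 Å for C6-C4 and 2.56 Å for O1-C3 at the transition state of the substituted carbon at oxygen path. C6-C4 has made 44% of its change in bond order, and O1-C3 has made 16% of its change in bond order. At the transition state of the substituted carbon at oxygen path, O1-C3 is less advanced than C6-C4.

Now we draw the other saddle point, where C6 reaches for C3 and O1 reaches for C4. Here we find lengths of 2.46 Å for C6-C3 and 1.93 Å for O1-C4 at the transition state of the substituted carbon at carbon path. C6-C3 has made 25% of its change in bond order, and O1-C4 has made 36% of its change in bond order.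

With both structures on the board, the substituted carbon at carbon path is favoured over the substituted carbon at oxygen path, of the paths computed. In numbers, the barrier in electronic energy above the separated molecules at ωB97M-V/def2-TZVP//B3LYP-D3(BJ)/def2-SVP in the gas phase of the substituted carbon at carbon path lies 3.6 kcal/mol below that of the substituted carbon at oxygen path.

Where do the two saddle points sit along their paths? The transition state is early in both paths.

Next we close both rings and compare the two products. The reaction energy in electronic energy between the separate, relaxed molecules of the two sides at ωB97M-V/def2-TZVP//B3LYP-D3(BJ)/def2-SVP in the gas phase on the substituted carbon at carbon path, -54.4 kcal/mol, is lower than that on the substituted carbon at oxygen path, -50.3 kcal/mol.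

One more line goes on the board, for the level that gave us the geometries: the barrier in electronic energy above the separated molecules at B3LYP-D3(BJ)/def2-SVP in the gas phase on the substituted carbon at oxygen path, 12.3 kcal/mol, is higher than that on the substituted carbon at carbon path, 8.8 kcal/mol.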